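`C[C:1](C)=[N+:8]=[N-:3].C[C:5](C)=[CH:6]C1CC1`

What happens to the barrier of this diazo cycloaddition when the cyclopropyl group on C6 is replaced by a cyanomethyl group?

Let us begin with the drawing, before any energy. The cyclopropyl member is `C[C:1](C)=[N+:8]=[N-:3].C[C:5](C)=[CH:6]C1CC1>>C[C:1]1(C)[N:8]=[N:3][C@@H:6](C2CC2)[C:5]1(C)C`. The diazo partner `C[C:1](C)=[N+:8]=[N-:3]` has two methyl groups on C1, and N3 is its terminal nitrogen. The alkene `C[C:5](C)=[CH:6]C1CC1` has two methyl groups on C5, while C6 bears one hydrogen and the cyclopropyl ring. In the other member the alkene is `C[C:5](C)=[CH:6]CC#N`, with a cyanomethyl group on C6. The diazo partner is the same in both. The one change therefore sits directly on a reacting atom, the carbon that receives the terminal nitrogen. Two bonds form, C1-C5 and N3-C6. C5-C6 drops to a single bond, and so does C1-N8.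

What might one foresee from these structures alone? The forecaster reasoned that the diazo partner would be an electron-rich dipole. It expected that a more electron-poor alkene would give a lower barrier. The forecaster reasoned that the cyanomethyl group would pull density out of the double bond through its saturated carbon. That slim group should also leave the nitrogen end free to approach C6. The forecaster thought the bent bonds of the cyclopropyl group would donate density into the double bond, and it expected a poorer partner for the dipole. A secondary carbon directly on C6 should also get in the way of the N3-C6 bond. The forecaster concluded that both arguments pointed the same way, and it expected the cyanomethyl member to have the lower barrier. It reasoned that the remote cyano group would act only inductively, and it guessed the size of the gap from that.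

Now for the energies. Here the level is ωB97M-V/def2-TZVP//B3LYP-D3(BJ)/def2-SVP in the gas phase, energies are told in electronic energy and a barrier is measured from the separated molecules, save where something else is named. The blind forecast that the cyanomethyl member would have the lower barrier holds: the barrier in electronic energy above the separated molecules at ωB97M-V/def2-TZVP//B3LYP-D3(BJ)/def2-SVP in the gas phase for the cyclopropyl member, 17.9 kcal/mol, is higher than that for the cyanomethyl member, 14.6 kcal/mol. On the size of the gap, the blind forecast of 2.0 kcal/mol for the gap by which the cyanomethyl member would lie below the other, both barriers taken in electronic energy above the separated molecules at ωB97M-V/def2-TZVP//B3LYP-D3(BJ)/def2-SVP in the gas phase, came out 1.3 kcal/mol too small, which counts as a hit. Going from one member to the other, the barrier in electronic energy above the separated molecules at ωB97M-V/def2-TZVP//B3LYP-D3(BJ)/def2-SVP in the gas phase of the cyclopropyl member lies 3.3 kcal/mol above that of the cyanomethyl member.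

Next, let us look at the two transition states. Bond orders are Wiberg bond orders in the IAO basis, at B3LYP-D3(BJ)/def2-SVP. The bond to ask about is N3-C6, on the atom that carries the group, and then C1-C5. The two members are about the same in the C1-C5 distance, the N3-C6 distance, the share of its change in bond order that C1-C5 has made and the share of its change in bond order that N3-C6 has made, all at the transition state. Within each member, at the transition state of the cyanomethyl member, C1-C5 and N3-C6 are about equally far along, and C1-C5 and N3-C6 are about equally far along at the transition state of the cyclopropyl member. On the position along the path, the transition state is early in both members.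

Now take the ring products, `CC1(C)N=N[C@@H](C2CC2)C1(C)C` and `CC1(C)N=N[C@@H](CC#N)C1(C)C`. The reaction energy in electronic energy between the separate, relaxed molecules of the two sides at ωB97M-V/def2-TZVP//B3LYP-D3(BJ)/def2-SVP in the gas phase for the cyclopropyl member, -40.3 kcal/mol, is higher than that for the cyanomethyl member, -41.6 kcal/mol.

Last, here are the two barriers once more, for you to set beside the pair above: the barrier in electronic energy above the separated molecules at B3LYP-D3(BJ)/def2-SVP in the gas phase for the cyanomethyl member, 10.6 kcal/mol, is lower than that for the cyclopropyl member, 14.7 kcal/mol.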